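Student: Which bonds change when this ring meets this alkyne, how do they change along the way, and how high is the climb?

Tutor: Let us start with the drawing, `O=c1o[cH:7][cH:5][cH:3][c:4]1Cl.Br[C:6]#[CH:9]>>O=C1O[C@H:7]2[CH:5]=[CH:3][C@:4]1(Cl)[C:6](Br)=[CH:9]2`. C7 carries a hydrogen and is bonded to the ring oxygen. C4 carries the chlorine and is bonded to the carbonyl carbon. C5 and C3 lie between C7 and C4 in the ring. On the alkyne, C6 carries the bromine, C9 carries a hydrogen, and the triple bond joins the two. The step drawn here, read from left to right, is a Diels-Alder reaction of a 2-pyrone with an alkyne. Two bonds form, C4-C6 and C7-C9. The drawn product is bridged, with double bonds at C3-C5 and C6-C9.

Now reason from those groups. The forecaster reasoned that the path should run in one stage because nothing would break. It reasoned, probably mistakenly, that the ring oxygen would feed electron density into C7; within the diene, that oxygen enriches C5 and C4 instead. It expected the chlorine and the carbonyl group to drain C4. The forecaster expected C7-C9 to run ahead of C4-C6, joining what it mistook for the richer carbon to the bare terminal one; C7 is in fact the electron-poor end of this diene. The forecaster argued that the bending at each alkyne carbon would cost energy. It thought that the bromine would help only mildly. It also expected a central transition state, resembling neither the reactants nor the product.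

Now to the calculation. Barriers are counted from the complex of the two partners; unless something else is named they are given in electronic energy, in the gas phase, at B3LYP-D3(BJ)/def2-SVP. By bond order is meant the Wiberg bond order in the IAO basis.

Watch the atom pairs C4 and C6, C7 and C9: 4% into the stretch of the path in which the bonds change, the electronic energy at B3LYP-D3(BJ)/def2-SVP in the gas phase stands at 13.3 kcal/mol above the complex of the two partners; C4-C6 is 2.79 Å long (bond order 0.04), C7-C9 is 2.49 Å long (0.08).

Where does the transition state lie? The transition state comes at 34% of the stretch of the path in which the bonds change. On its character, the blind forecast that the transition state would be central does not hold: judged by how far the bond changes have come at the transition state, 31% on average (under 40% early, over 60% late), the transition state is early; the per cent of the stretch says where it lies on the way, which is another measure.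

How high is the climb to that point? The climb comes out as a barrier in electronic energy above the complex of the two partners at ωB97M-V/def2-TZVP//B3LYP-D3(BJ)/def2-SVP in the gas phase that comes to 26.4 kcal/mol, beside a barrier in electronic energy above the complex of the two partners at B3LYP-D3(BJ)/def2-SVP in the gas phase that comes to 22.5 kcal/mol. The blind forecast of 22.0 kcal/mol for the barrier in electronic energy above the complex of the two partners at B3LYP-D3(BJ)/def2-SVP in the gas phase was 0.5 kcal/mol too low, which counts as a hit.

Do C4-C6 and C7-C9 change together or one after the other? At the transition state, C4-C6 is less advanced than C7-C9. C7-C9 reaches half of its change at 40% of the stretch of the path in which the bonds change, while C4-C6 reaches half of its change at 58% of that stretch. The blind forecast that C7-C9 would change before C4-C6 along the path holds: along the path C4-C6 lags behind C7-C9.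

For the path as a whole, the forecast that the path would run in one stage holds: the path runs in one stage.

Back to the pairs C4 and C6, C7 and C9: 97% into the stretch of the path in which the bonds change, the electronic energy at B3LYP-D3(BJ)/def2-SVP in the gas phase stands at 24.5 kcal/mol below the complex of the two partners; C4-C6 is 1.71 Å long (bond order 0.86), C7-C9 is 1.55 Å long (0.96). At 97% of that stretch the path is not yet at its end: the energy there lies 10.1 kcal/mol above the minimum at the product end of the path. The step has a reaction energy in electronic energy between the minima at the two ends of the path at B3LYP-D3(BJ)/def2-SVP in the gas phase that comes to -34.6 kcal/mol.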